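`COC[C@@H:3]1[CH:7]=[CH:2][CH2:4][C:5](=O)[O:9]1>>COC/[CH:3]=[CH:7]\[CH:2]=[CH2:4].O=[C:5]=[O:9]`

`O=[C:5]1[CH2:4][CH:2]=[CH:7][C@H:3](C2CCCC2)[O:9]1>>O=[C:5]=[O:9].C1CCC(/[CH:3]=[CH:7]\[CH:2]=[CH2:4])C1`

The two reactions shown share their class: either one, taken from left to right as drawn, is a retro-hetero-Diels-Alder loss of carbon dioxide from a 3,6-dihydro-2-pyranone to a diene.

The single change between the two structures is the group on C3: a methoxymethyl group in the methoxymethyl member, a cyclopentyl group in the cyclopentyl member. Each left-hand side is one molecule, a six-membered ring of five carbon atoms and one oxygen atom. In that ring, C3 is bonded to O9 and to C7, C7 is doubly bonded to C2, C2 is bonded to the methylene carbon C4, C4 is bonded to the carbonyl carbon C5, and C5 is bonded to O9. Each right-hand side is two molecules: carbon dioxide, which holds C5 and O9, and an open-chain diene, which runs C3, C7, C2, C4. The bonds C4-C5 and C3-O9 are gone. C3-C7, C2-C4 and C5-O9 each rise to a double bond, and C2-C7 drops to a single bond. The changed group sits directly on C3, an atom whose bonds change. On the left-hand side C3 is the ring carbon bonded to O9; on the right-hand side it is a terminal carbon of the diene, with C4 as the other terminus.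

The reaction energies compared come from the single level B3LYP-D3(BJ)/def2-SVP, for the gas phase; a reaction energy is, for both members, the difference between the separate, relaxed molecules of the two sides, left-hand side subtracted from right-hand side; two reaction energies within 1.0 kcal/mol of each other are too close to call; otherwise the more negative one is named as the lower; reactants and products keep the structures optimised at B3LYP-D3(BJ)/def2-SVP, where their harmonic frequencies are computed as well; each free energy is that of ideal gases at 1 atm and 298.15 K; where one molecule becomes two, vibration is traded for the free motion of a further molecule, and the entropy so gained puts the reaction energy in free energy below the electronic one.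

The methoxymethyl member has a reaction energy of 5.5 kcal/mol in electronic energy, the cyclopentyl member one of 4.9 kcal/mol; the two differ by 0.6 kcal/mol: too close to call.

The methoxymethyl member's reaction energy in free energy amounts to -9.6 kcal/mol, the cyclopentyl member's to -11.3 kcal/mol; the cyclopentyl member's reaction energy is the lower of the two, by 1.7 kcal/mol.

The cyclopentyl member's reaction energy less the methoxymethyl member's equals the energy of an exchange on paper, in which the cyclopentyl member's reaction runs forwards and the methoxymethyl member's backwards.

From electronic energy to free energy, -15.1 kcal/mol is the shift of the methoxymethyl member's reaction energy and -16.2 kcal/mol that of the cyclopentyl member's; with its sign, the difference is -0.6 kcal/mol before and -1.7 kcal/mol after the change, 1.1 kcal/mol apart.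

From 247 reactions of this class 300 pairs were formed and counted: one reaction energy shifts by 14.4 kcal/mol and a pair's difference by 0.5 kcal/mol (median sizes); in eight pairs out of ten the difference changes by 1.2 kcal/mol at most; of 215 pairs with a lower member in electronic energy, that member is still the lower in free energy in 176, the other one in 1, and the call is too close in 38; this pair was itself counted.

Given a further pair from this class, estimate the difference in free energy by the one in electronic energy; eight times out of ten the two lie within 1.2 kcal/mol; of the 215 ranked pairs the ranking survives in 176; one reaction energy alone shifts by 14.4 kcal/mol in the median, at least double the 0.5 kcal/mol of a difference; whether the harmonic treatment is right in itself, these counts do not say.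

This pair's own difference changes by 1.1 kcal/mol between the two settings, within the rule's 1.2 kcal/mol; the call is too close in electronic energy; in free energy the lower reaction energy belongs to the cyclopentyl member.

How often such an estimate holds was counted on some computed cases of the class; for further cases it may hold less often.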